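`CC(=O)O/[CH:7]=[CH:3]/[CH:4]=[CH2:8].C=C[CH:2]=[O:9]`

I start with the bonds. C8-C2 forms. C7-O9 forms. Those are the two new bonds, and they join the two molecules. The partners are `CC(=O)O/[CH:7]=[CH:3]/[CH:4]=[CH2:8]` and `C=C[CH:2]=[O:9]`.

Now the bonds already there. In the acetoxy diene, C8-C4 drops to a single bond. C3-C7 drops to a single bond as well. Between them, C4-C3 rises to a double bond. In the aldehyde, C2-O9 drops to a single bond. The vinyl group on C2 stays as it is drawn. The acetoxy group stays on C7.

I draw the product: `C=C[C@H:2]1[CH2:8][CH:4]=[CH:3][C@@H:7](OC(C)=O)[O:9]1`. C7 now carries two oxygen atoms, O9 and the acetoxy oxygen. C2 carries the vinyl group and is joined to C8.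

At the saddle point the reacting atoms form a ring of six atoms, and its shape is endo. I count them: C2, C8, C4, C3, C7, O9. Good.

The saddle point and the minima on both sides were optimised at B3LYP-D3(BJ)/def2-SVP in the gas phase. Every other level is a single point on those geometries.

My questions. How high is the barrier? By how much does the number differ when the level is changed? Which way does each shift go?

Before any energy I fix the convention: what follows is electronic energy at B3LYP-D3(BJ)/def2-SVP in the gas phase wherever nothing else is named, with each barrier counted from the separated molecules.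

I take the shifts, one level at a time. I keep the name of the method and change the basis set: going from B3LYP-D3(BJ)/def2-SVP to B3LYP-D3(BJ)/def2-TZVP//B3LYP-D3(BJ)/def2-SVP, in electronic energy in the gas phase, raises the barrier, counted from the separated molecules, by 3.7 kcal/mol.

I move on to the next level in the same basis set: going from B3LYP-D3(BJ)/def2-SVP to M06-2X/def2-TZVP//B3LYP-D3(BJ)/def2-SVP, in electronic energy in the gas phase, raises the barrier, counted from the separated molecules, by 4.3 kcal/mol.

One level is left, and here going from B3LYP-D3(BJ)/def2-SVP to ωB97X-D/def2-SVP//B3LYP-D3(BJ)/def2-SVP, in electronic energy in the gas phase, raises the barrier, counted from the separated molecules, by 2.8 kcal/mol.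

Now the barriers themselves, in the same order of levels: with the saddle point and the minima on both sides kept as optimised at B3LYP-D3(BJ)/def2-SVP, the barrier in electronic energy above the separated molecules in the gas phase comes to 18.3 kcal/mol at B3LYP-D3(BJ)/def2-SVP, 22.0 kcal/mol at B3LYP-D3(BJ)/def2-TZVP, 22.6 kcal/mol at M06-2X/def2-TZVP and 21.1 kcal/mol at ωB97X-D/def2-SVP.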